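Look first at what you have on the board: the ketene `O=[C:6]=[CH:7]Cl` and the aldehyde `CC(C)(C)C[CH:4]=[O:3]`. What sits on the reacting atoms? C6 carries a doubly bonded oxygen and is double-bonded to C7. C7 carries the chlorine and one hydrogen. In the other molecule, C4 is the aldehyde carbon, double-bonded to O3, with one hydrogen and a methylene group beside it, and that methylene carries a tert-butyl group.

What has to happen? Two new bonds form, C7-C4 and C6-O3. C7-C6 drops to a single bond, and C4-O3 drops to a single bond as well. The product is a lactone with a four-membered ring. The chlorine stays on C7 and the neopentyl chain stays on C4, and those two carbons are now neighbours in the ring.

Where, then, is the fork? Both paths change the same four bonds, and you tell them apart by the name of the product. One leads to the cis lactone, `CC(C)(C)C[C@@H:4]1[O:3][C:6](=O)[C@@H:7]1Cl`, and the other to the trans lactone, `CC(C)(C)C[C@@H:4]1[O:3][C:6](=O)[C@H:7]1Cl`. The two products differ only in the configuration at C7 relative to C4.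

Which path should have the lower barrier, judging from the structures alone? The forecaster pictured O3 attacking C6 with the pi system of the ketene kept in alignment. It reasoned that this geometry would tend to place the chlorine on the same side as the chain as the ring closed. The forecaster reasoned that the trans arrangement would need a twist at the transition state. That twist would weaken the alignment of the forming carbon-carbon bond and would lose a stabilising interaction between the chlorine lone pairs and positive charge developing at C4. The forecaster judged that the tert-butyl branch would push back against the cis approach, and that this push would trim the preference without removing it. The forecaster expected that the cis lactone path would have the lower barrier, and it guessed a definite gap between the two.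

Energies are given in electronic energy at ωB97M-V/def2-TZVP//B3LYP-D3(BJ)/def2-SVP in the gas phase, unless something else is named, and a barrier is counted from the separated molecules. On the order of the two barriers, the blind forecast that the cis lactone path would have the lower barrier does not hold: the barrier in electronic energy above the separated molecules at ωB97M-V/def2-TZVP//B3LYP-D3(BJ)/def2-SVP in the gas phase on the cis lactone path, 17.3 kcal/mol, is higher than that on the trans lactone path, 15.7 kcal/mol. The blind forecast of 1.5 kcal/mol for the gap by which the cis lactone path would lie below the other, both barriers taken in electronic energy above the separated molecules at ωB97M-V/def2-TZVP//B3LYP-D3(BJ)/def2-SVP in the gas phase, came out 3.1 kcal/mol too large.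

Now put the two paths side by side: the barrier in electronic energy above the separated molecules at ωB97M-V/def2-TZVP//B3LYP-D3(BJ)/def2-SVP in the gas phase of the cis lactone path lies 1.6 kcal/mol above that of the trans lactone path, and the trans lactone path is favoured over the cis lactone path, of the paths computed. What does the calculation give for the two products? The reaction energy in electronic energy between the separate, relaxed molecules of the two sides at ωB97M-V/def2-TZVP//B3LYP-D3(BJ)/def2-SVP in the gas phase on the trans lactone path, -39.3 kcal/mol, and that on the cis lactone path, -38.5 kcal/mol, are about the same.

Now open the transition states, and begin with what the two have in common. The transition state is early in both paths. Bond orders are Wiberg bond orders in the IAO basis and charges are IAO charges, at B3LYP-D3(BJ)/def2-SVP. Where do the charges agree? The two paths are about the same in the charge on C7 and the charge on C6, all at the transition state. Where do they part? At the aldehyde oxygen, the charge on O3 at the transition state of the trans lactone path, -0.32 e, is more positive than that at the transition state of the cis lactone path, -0.37 e.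

Then take the two forming bonds, one at a time, in the optimised structures. For the carbon-carbon bond, C7-C4 at the transition state of the cis lactone path, 2.40 Å, is shorter than that bond at the transition state of the trans lactone path, 2.47 Å. For the carbon-oxygen bond, C6-O3 at the transition state of the trans lactone path, 1.66 Å, is shorter than that bond at the transition state of the cis lactone path, 1.75 Å.

And the distances at the transition state, do they go along with the barrier here?

In this pair the lower barrier in electronic energy above the separated molecules at ωB97M-V/def2-TZVP//B3LYP-D3(BJ)/def2-SVP in the gas phase goes with the shorter C6-O3 distance at the transition state.

Last comes the barrier that the calculation gives at the level of the geometries. The barrier in electronic energy above the separated molecules at B3LYP-D3(BJ)/def2-SVP in the gas phase on the cis lactone path, 12.6 kcal/mol, is higher than that on the trans lactone path, 10.8 kcal/mol.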